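Note to self on this one step, worked from the drawing. At the reactant end I have two partners, drawn apart: `O=[N+]([O-])c1ccc([S-:9])cc1.C[CH:4](C)[Br:3]>>C[CH:4](C)[S:9]c1ccc([N+](=O)[O-])cc1.[Br-:3]`. On the left, S9 carries the formal negative charge and is bonded to a benzene ring, with a nitro group on the ring carbon opposite. In the other partner, C4 holds two methyl groups, one hydrogen and Br3. As drawn, from left to right, this step is a bimolecular nucleophilic substitution of an alkyl halide by an anion.

Reading the two sides against each other, one bond forms, S9-C4, and one breaks, C4-Br3. The ring and the nitro group keep all their connections as drawn. The formal negative charge stands on S9 on the left and on Br3 on the right, where Br3 is a free anion. The neutral species on the right has S9 linking the ring to C4. Nothing else in the drawing changes its connections, so everything I need to follow comes down to three atoms: S9, C4 and Br3.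

Conventions for everything below: the level is B3LYP-D3(BJ)/ma-def2-SVP (with p functions on hydrogen) in a conductor-like polarizable continuum model of acetonitrile, the energies are given in electronic energy and a barrier is counted from the complex of the two partners, unless something else is named; the geometries were optimised in that medium too. Bond orders are Wiberg bond orders in the IAO basis and charges are IAO charges.

The two distances to keep an eye on are S9-C4 and C4-Br3. 26% of the way along the stretch of the path in which the bonds change, the electronic energy at B3LYP-D3(BJ)/ma-def2-SVP (with p functions on hydrogen) in a conductor-like polarizable continuum model of acetonitrile lies 12.6 kcal/mol above the complex of the two partners; S9-C4 measures 2.99 Å (bond order 0.09), C4-Br3 measures 2.47 Å (0.60).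

Where does the transition state lie? The transition state is reached at 44% of the stretch of the path in which the bonds change. How high is it? The calculation gives a 15.0 kcal/mol barrier in electronic energy above the complex of the two partners at B3LYP-D3(BJ)/ma-def2-SVP (with p functions on hydrogen) in a conductor-like polarizable continuum model of acetonitrile. Beside that barrier stands a 19.6 kcal/mol barrier in electronic energy above the complex of the two partners at ωB97M-V/def2-TZVP//B3LYP-D3(BJ)/ma-def2-SVP (with p functions on hydrogen) in a conductor-like polarizable continuum model of acetonitrile.

Now the bonds at that saddle point. How far have the changes come there? Judged by how far the bond changes have come at the transition state, 44% on average (under 40% early, over 60% late), the transition state is central; the per cent of the stretch says where it lies on the way, which is another measure. Which of S9-C4 and C4-Br3 has come further at that point? At the transition state, C4-Br3 is further along than S9-C4.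

Do the two bonds change together or one after the other? Along the path S9-C4 lags behind C4-Br3. At which places on the stretch is each of them half changed? C4-Br3 is half changed at 37% of the stretch of the path in which the bonds change, and S9-C4 is half changed at 59% of that stretch. Along the path the bonds change in one stage.

Back now to S9, C4 and Br3, with the same two distances in view. 74% of the way along the stretch of the path in which the bonds change, the electronic energy at B3LYP-D3(BJ)/ma-def2-SVP (with p functions on hydrogen) in a conductor-like polarizable continuum model of acetonitrile lies 6.4 kcal/mol above the complex of the two partners; S9-C4 measures 2.36 Å (bond order 0.68), C4-Br3 measures 3.00 Å (0.06). From the point at 74% of that stretch the energy has 26.5 kcal/mol yet to fall to the minimum at the product end of the path. The step has a reaction energy of -20.1 kcal/mol in electronic energy between the minima at the two ends of the path at B3LYP-D3(BJ)/ma-def2-SVP (with p functions on hydrogen) in a conductor-like polarizable continuum model of acetonitrile.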